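At the reactant end of the path we have a bridged ketone with nothing broken yet, and the step as drawn is `COC(OC)[C:1]1=[C:2](C(F)(F)F)[C@@H:6]2CC[C@H:9]1[C:3]2=[O:7]>>COC(OC)[C:1]1=[CH:9]CC[CH:6]=[C:2]1C(F)(F)F.[C-:3]#[O+:7]`. Reading the left side as a synthetic chemist does, start with the bridge: C3 carries O7 as a ketone and is bonded to both C6 and C9. Those two bridgehead carbons are joined to each other in two other ways, through a pair of methylene groups on one side and through C2 and C1 on the other. C1 and C2 share the one carbon-carbon double bond of the molecule. C1 carries the dimethoxymethyl group, with its two methoxy groups on one carbon, and C2 carries the trifluoromethyl group. C2 is bonded to C6, and C1 is bonded to C9. The right side shows a six-membered ring with two double bonds and those same two groups, next to a free carbon monoxide.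

Comparing the two sides, C6-C3 and C9-C3 break. C6-C2 rises to a double bond, C1-C9 rises to a double bond, and C2-C1 drops to a single bond. C3-O7 rises to a triple bond, as drawn. The step drawn here, read from left to right, is a cheletropic loss of carbon monoxide from a cyclic ketone to a diene.

That leaves the height of the climb, the place of the transition state and the timing of the two breaking bonds for the calculation to settle. Barriers are counted from the minimum at the reactant end of the path; unless something else is named they are given in electronic energy, in the gas phase, at B3LYP-D3(BJ)/def2-SVP. The bond orders are of Wiberg's kind, in the IAO basis.

The bonds to watch are C6-C3 and C9-C3. 4% into the stretch of the path in which the bonds change, the electronic energy at B3LYP-D3(BJ)/def2-SVP in the gas phase stands at 10.4 kcal/mol above the minimum at the reactant end of the path; C6-C3 is 1.64 Å long (bond order 0.84), C9-C3 is 1.65 Å long (0.84).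

Where does the transition state lie? The transition state comes at 49% of the stretch of the path in which the bonds change, and judged by how far the bond changes have come, the transition state is central.

How high is that point? The climb comes out as a 34.2 kcal/mol barrier in electronic energy above the minimum at the reactant end of the path at B3LYP-D3(BJ)/def2-SVP in the gas phase, and the second level gives a 37.6 kcal/mol barrier in electronic energy above the minimum at the reactant end of the path at ωB97M-V/def2-TZVP//B3LYP-D3(BJ)/def2-SVP in the gas phase.

Do C6-C3 and C9-C3 go one after the other, or at once? Along the path C9-C3 and C6-C3 change together, and at the transition state, C9-C3 and C6-C3 are about equally far along. Along the path the bonds change in one stage.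

C3 is the atom to watch again, with C6-C3 and C9-C3 on either side of it. 99% into the stretch of the path in which the bonds change, the electronic energy at B3LYP-D3(BJ)/def2-SVP in the gas phase stands at 19.1 kcal/mol above the minimum at the reactant end of the path; C6-C3 is 2.62 Å long (bond order 0.05), C9-C3 is 2.62 Å long (0.05).

At 99% of that stretch the path is not yet at its end: the energy there lies 12.5 kcal/mol above the minimum at the product end of the path. The calculation gives a 6.6 kcal/mol reaction energy in electronic energy between the minima at the two ends of the path at B3LYP-D3(BJ)/def2-SVP in the gas phase.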